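`C[C@H](C1=NCCN1)[O:4][c:5]1ccc[cH:6][c:1]1-[c:2]1[cH:9]ccc[c:10]1[CH3:8]`

Start with the groups beside the bond C2-C1, the single bond that joins the two aromatic rings of this molecule: `C[C@H](C1=NCCN1)[O:4][c:5]1ccc[cH:6][c:1]1-[c:2]1[cH:9]ccc[c:10]1[CH3:8]`. Next to the axis, C10 bears a methyl group, C9 bears a hydrogen, C5 bears an ether oxygen and C6 bears a hydrogen. That ether oxygen, O4, leads on to a carbon carrying a methyl group and an imidazoline ring, and the whole arm hangs off C5. The turn happens about C2-C1, and start and end are drawn alike. The motion is a biaryl-type turn through the plane. In the flat form C10 lines up with C6, and C9 with C5. The source is the neural network potential OrbMol v2.

Before any calculation, the forecaster, with only the drawing in hand, reasoned that an ortho group on each ring would hold the start well away from flat and short of perpendicular, while conjugation across the bond pulled it back a little toward the plane. It judged that the path crosses the plane in the favourable arrangement, with each substituent passing a hydrogen and avoiding the other substituent. It took the methyl on C10 sliding past H6 as the harder contact, with the methyl hydrogen H8 pressing into the neighbouring ring, and it added that cost to the small intrinsic price of flattening a biaryl. It took the oxygen on C5 as the easier passage past H9, being smaller, having no hydrogens pointing inward and making a contact that is even mildly attractive. It reckoned the chain on oxygen could swing away in the ring plane and leave the path open, although a stabilising contact between the imidazoline arm and the second ring at the start could be lost and nudge the cost upward. It also allowed for the rings bending and the central bond stretching, which would limit the total. It then summed these contributions and committed to a single figure.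

Now for the calculation. At the start the angle between the two ring planes is about 70°, at the saddle point 2°, at the end about 70°. For the twist at the start the guess, 70°, equals what was computed. At the saddle point the torsion C10-C2-C1-C5 comes to -178°. Where C10 passes C6, the nearest approach is H8···H6 at 1.89 Å, and where C9 passes C5, H9···O4 closes to 1.93 Å at the saddle point. C2-C1 reads 1.51 Å at the saddle point, against 1.49 Å at the start and 1.49 Å at the end. At the start the angle C2-C1-C6 is 122°, at the saddle point 121°, at the end 122°. Barriers start at the start and are given as gas-phase electronic energy. The whole turn takes a climb of 17.5 kcal/mol to the saddle point. Only one starting conformer was followed. The forecast of 11.0 kcal/mol for the barrier was 6.5 kcal/mol too low. The step ends 1.0 kcal/mol above its start. A second flat form, C10 beside C5, was left out. The step also carries a return barrier of 16.5 kcal/mol. The potential was fitted to ωB97M-V/def2-TZVPD.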